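`CC(=O)[C:8]#[N+:3][O-:5].C[Se][CH:6]=[CH2:7]`

Start with the ring: five atoms at the saddle point, C8, N3, O5, C7 and C6, and every bond that changes lies in that ring. The reaction they belong to: `CC(=O)[C:8]#[N+:3][O-:5].C[Se][CH:6]=[CH2:7]>>C[Se][C@@H:6]1[C:8](C(C)=O)=[N:3][O:5][CH2:7]1`.

Read the left side. `CC(=O)[C:8]#[N+:3][O-:5]` is a nitrile oxide: an acetyl group on C8, C8 triple-bonded to N3, and N3 bonded to O5. N3 carries the formal plus charge and O5 the formal minus charge, so C8, N3 and O5 make a chain with a carbon at one end and an oxygen at the other. The partner `[CH2:7]=[CH:6][Se]C` is an alkene with a methylselanyl group on C6 and with C7 as its methylene end.

Which end of the chain goes to which end of the alkene? The product `C[Se][C@H:6]1[CH2:7][O:5][N:3]=[C:8]1C(C)=O` answers that as drawn: C8 is bonded to C6, the carbon with selenium, and O5 is bonded to C7, the methylene end. So C8-C6 and O5-C7 both form in the same step, and a ring closes through C6, C8, N3, O5 and C7.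

Now the drawn bond orders. C6-C7 drops to a single bond. C8-N3 drops to a double bond, and that double bond stays in the product ring with the acetyl group still on C8. C6 ends up with four different neighbours, selenium, hydrogen, C8 and C7, and is drawn as a stereocentre. The formal charges on N3 and O5 are gone in the product, which is neutral at every atom as drawn. Neither the acetyl group nor the methylselanyl group has a bond that changes.

Next question: how high is the barrier of this step?

No structure was relaxed in a solvent: each number there rests on single points at the gas-phase geometries and is set against the gas phase; energies are electronic, at B3LYP-D3(BJ)/def2-SVP, the barrier counted from the complex of the two partners; 0.5 kcal/mol or less counts as about the same. For this cycloaddition the calculation gives a barrier of 14.8 kcal/mol in the gas phase. The methylselanyl group stays on C6 and the acetyl group stays on C8 on both sides of the reaction arrow. In the conductor-like model acetonitrile lowers the barrier by 0.1 kcal/mol and toluene lowers it by 0.1 kcal/mol: both count as about the same as in the gas phase. In SMD acetonitrile lowers the barrier by 0.3 kcal/mol and toluene raises it by 0.1 kcal/mol: both count as about the same as in the gas phase. Which of the two continuum models is used, the conductor-like one or SMD, moves the barrier by no more than 0.5 kcal/mol for either solvent. The charges are IAO charges. The labelled atoms are C8, N3 and O5 of the nitrile oxide and C6 and C7 of the alkene; at them C8-C6 and O5-C7 form, C6-C7 drops to a single bond and C8-N3 drops to a double bond. At the transition state the labelled atoms bear 0.25 e less charge, signs aside, than at the reactant end of the path. In every 100 steps computed alike whose labelled atoms bear over 0.10 e less charge, signs aside, at the transition state, acetonitrile in the conductor-like model lowers the barrier in 31, raises it in 33 and leaves it about the same in 36: this step belongs to the 36 with about the same barrier; in SMD acetonitrile leaves this step's barrier about the same.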